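The drawing `N#CC[N:3]=[N+:6]=[N-:1].CO[C:8]#[CH:9]>>CO[c:8]1[n:3](CC#N)[n:6][n:1][cH:9]1` puts a cyanomethyl group on N3 of the azide, a methoxy group on C8 of the alkyne, and one hydrogen on C9.

As drawn, from left to right, this step is a 1,3-dipolar cycloaddition of an azide to an alkyne.

The azide `N#CC[N:3]=[N+:6]=[N-:1]` has a chain of three nitrogens, N3, N6 and N1, with a formal positive charge on the central N6 and a formal negative charge on the end atom N1. N3 is bonded to a methylene carbon, and that carbon carries the cyano group. The alkyne `[CH:9]#[C:8]OC` is a methyl ether of acetylene: its triple bond runs between C8 and C9, C8 is bonded to the methoxy oxygen, and C9 is the terminal carbon. The product `CO[c:8]1[cH:9][n:1][n:6][n:3]1CC#N` is a triazole, a ring of five atoms with its three nitrogens in a row, and it carries no formal charges. No bond breaks in the drawing: the C8-C9 triple bond and the N3-N6 and N6-N1 links all become ring bonds. Two bonds are new on the product side: N3-C8 joins the nitrogen bearing the cyanomethyl group to the carbon bearing the methoxy group, and N1-C9 joins the end nitrogen to the carbon bearing the hydrogen.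

The geometries come from B3LYP-D3(BJ)/def2-SVP and stay the same at both levels; by reaction energy is meant the difference between the separate, relaxed molecules of the two sides; all energies are electronic energies in the gas phase.

At B3LYP-D3(BJ)/def2-SVP this step's reaction energy is -81.1 kcal/mol; at B3LYP-D3(BJ)/def2-TZVP it is -72.9 kcal/mol: a shift of +8.2 kcal/mol.

Over 427 counted steps of this class, shifts run from +7.1 kcal/mol to +9.3 kcal/mol in eight cases of ten, with a median of +8.2 kcal/mol; among those counted, this step lies inside that span.

With a further step of this class in hand, the reaction energy at B3LYP-D3(BJ)/def2-TZVP is estimated as the one at B3LYP-D3(BJ)/def2-SVP plus 8.2 kcal/mol, usually to within 1.1 kcal/mol, that span's farthest reach from its median; the margin is on the shift between the two levels alone, not on how accurate either level is.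

Worked on this step, -81.1 kcal/mol plus 8.2 kcal/mol makes -72.9 kcal/mol: the value at B3LYP-D3(BJ)/def2-TZVP, to the tenth.

How often such an estimate holds was counted on some computed cases of the class; for further cases it may hold less often.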